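The question is how high the barrier of this step stands, and which number it takes at each level of theory on offer.

The step as drawn is `C[N+:5](=[CH2:7])[CH2-:3].C[C:4]#[C:9]c1ccc(C#N)cc1>>C[N:5]1[CH2:7][C:4](C)=[C:9](c2ccc(C#N)cc2)[CH2:3]1`. N5 bears a methyl group and sits between two methylene ends, C3 and C7. On the triple bond, C4 carries a methyl group and C9 carries a benzene ring with a cyano group para to it. As drawn, from left to right, this step is a 1,3-dipolar cycloaddition of an azomethine ylide to an alkyne. Two bonds form, C7-C4 and C3-C9, so a ring of five atoms closes around N5. C7-N5 drops to a single bond, and C4 and C9 end up joined by a double bond.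

The forecaster reasoned that this ylide was very high in energy and very reactive. It reasoned that the frontier orbitals of the ylide would sit close to those of the alkyne. The forecaster thought that the cyano group would lower the acceptor orbital of the alkyne further. The methyl group on C4 should retard the addition mildly, but the barrier should still be low. The forecaster reasoned that one weak pi bond of the alkyne and the delocalized pi system of the ylide would be traded for two new sigma bonds. The new ring should keep a carbon-carbon double bond and gain conjugation with the aryl ring. The forecaster concluded that the step would be strongly exothermic.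

Now the calculation. Unless something else is named, barriers are counted from the complex of the two partners and given in electronic energy, in the gas phase, at ωB97M-V/def2-TZVP//B3LYP-D3(BJ)/def2-SVP. The calculation finds a 4.2 kcal/mol barrier at ωB97M-V/def2-TZVP//B3LYP-D3(BJ)/def2-SVP in the gas phase, in electronic energy, above the complex of the two partners. The blind forecast of 7.0 kcal/mol for the barrier in electronic energy above the complex of the two partners at ωB97M-V/def2-TZVP//B3LYP-D3(BJ)/def2-SVP in the gas phase turned out 2.8 kcal/mol too high.

Other levels can be applied to the same structures. Keeping the structures of the saddle point and of the minima on both sides as B3LYP-D3(BJ)/def2-SVP gave them, the barrier in electronic energy above the complex of the two partners in the gas phase is 2.3 kcal/mol at B3LYP-D3(BJ)/def2-SVP, 4.0 kcal/mol at M06-2X/6-311+G(d,p), 2.8 kcal/mol at M06-2X/6-31G(d), 1.9 kcal/mol at PBE0-D3(BJ)/def2-TZVP and 4.2 kcal/mol at ωB97M-V/def2-TZVP. The next question is how far each alternative lies from the level that supplied the geometries. In electronic energy in the gas phase, the change from B3LYP-D3(BJ)/def2-SVP to M06-2X/6-311+G(d,p)//B3LYP-D3(BJ)/def2-SVP raises the barrier, counted from the complex of the two partners, by 1.7 kcal/mol. In electronic energy in the gas phase, the change from B3LYP-D3(BJ)/def2-SVP to M06-2X/6-31G(d)//B3LYP-D3(BJ)/def2-SVP moves the barrier, counted from the complex of the two partners, by 0.5 kcal/mol: the two values count as about the same. In electronic energy in the gas phase, the change from B3LYP-D3(BJ)/def2-SVP to PBE0-D3(BJ)/def2-TZVP//B3LYP-D3(BJ)/def2-SVP moves the barrier, counted from the complex of the two partners, by 0.4 kcal/mol: the two values count as about the same.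

What remains is where the step leads. The path has a -76.3 kcal/mol reaction energy at B3LYP-D3(BJ)/def2-SVP in the gas phase, in electronic energy, between the minima at the two ends of the path. The step shows a -80.7 kcal/mol reaction energy at ωB97M-V/def2-TZVP//B3LYP-D3(BJ)/def2-SVP in the gas phase, in electronic energy, between the minima at the two ends of the path. The blind forecast of -65.0 kcal/mol for the reaction energy in electronic energy between the minima at the two ends of the path at ωB97M-V/def2-TZVP//B3LYP-D3(BJ)/def2-SVP in the gas phase turned out 15.7 kcal/mol too high.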